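The sulfine `CCOC(=O)/[CH:7]=[S+:9]/[O-:4]` and the alkene `CS[CH:8]=[CH2:2]` are the starting structures of all four paths, and the paths differ in how the two meet. In the sulfine, C7 carries the ester group and is joined to S9, and S9 carries O4, with a formal positive charge on sulfur and a formal negative charge on oxygen. In the alkene, C8 carries the methylthio group and C2 is a methylene end. C7 and O4 are the two ends of the dipole, C2 and C8 the two ends of the alkene, and each path joins end to end, closing a five-membered ring of C7, S9, O4 and the two alkene carbons. In every path, C7-S9 drops to a single bond and C2-C8 drops to a single bond.

Two choices stay open. The substituted carbon C8 can bond to oxygen or to carbon, and each of these orientations comes as exo or endo: at the transition state, the methylthio group points to the side of the dipole's middle atom in endo and away from it in exo.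

The exo substituted carbon at oxygen path runs `CCOC(=O)/[CH:7]=[S+:9]/[O-:4].CS[CH:8]=[CH2:2]>>CCOC(=O)[C@@H:7]1[S:9][O:4][C@@H:8](SC)[CH2:2]1`: C7-C2 and O4-C8 form, and the product is `CCOC(=O)[C@H:7]1[CH2:2][C@H:8](SC)[O:4][S:9]1`. The exo substituted carbon at oxygen path: this sulfine has two forms, and this step starts from the one with the larger group on carbon across from the oxygen; its barrier and reaction energy count from that form alone. The endo substituted carbon at carbon path forms C7-C8 and O4-C2 and ends at `CCOC(=O)[C@H:7]1[S:9][O:4][CH2:2][C@H:8]1SC`. The endo substituted carbon at carbon path: this sulfine has two forms, and this step starts from the one with the larger group on carbon across from the oxygen; its barrier and reaction energy count from that form alone. The exo substituted carbon at carbon path forms those same two bonds and ends at `CCOC(=O)[C@@H:7]1[S:9][O:4][CH2:2][C@H:8]1SC`. The exo substituted carbon at carbon path: this sulfine has two forms, and this step starts from the one with the larger group on carbon across from the oxygen; its barrier and reaction energy count from that form alone. The endo substituted carbon at oxygen path forms C7-C2 and O4-C8 and ends at `CCOC(=O)[C@@H]1C[C@H](SC)OS1`. The endo substituted carbon at oxygen path: this sulfine has two forms, and this step starts from the one with the larger group on carbon across from the oxygen; its barrier and reaction energy count from that form alone.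

Throughout, by bond order is meant the Wiberg bond order in the IAO basis, by charge the IAO charge, at B3LYP-D3(BJ)/def2-SVP. Three questions follow from the drawings. How far have the two new bonds come at each transition state? How high is each barrier? What goes with the barrier across the four paths?

At each transition state the reacting atoms form a ring of five atoms, and the carbonyl group on C7 is s-trans. The calculation finds that on average the two forming bonds stand at 35% of their change in bond order at the transition state of the exo substituted carbon at oxygen path. Which of the two new bonds has come further there? C7-C2 is further along than O4-C8 at the transition state of the exo substituted carbon at oxygen path. On the two paths that form C7-C8 and O4-C2, on average the two forming bonds stand at 39% of their change in bond order at the transition state of the endo substituted carbon at carbon path, and on average the two forming bonds stand at 38% of their change in bond order at the transition state of the exo substituted carbon at carbon path. Back on the bonds C7-C2 and O4-C8, on average the two forming bonds stand at 34% of their change in bond order at the transition state of the endo substituted carbon at oxygen path, and at the transition state of the endo substituted carbon at oxygen path, C7-C2 is further along than O4-C8. Where do these structures stand along their paths? The transition state is early in all four paths.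

How high do the four transition states stand? What follows is electronic energy at ωB97M-V/def2-TZVP on geometries from B3LYP-D3(BJ)/def2-SVP in the gas phase, with each barrier counted from the separated molecules, wherever nothing else is named. In the calculation, in rising order of the barrier in electronic energy above the separated molecules at ωB97M-V/def2-TZVP//B3LYP-D3(BJ)/def2-SVP in the gas phase: the endo substituted carbon at oxygen path, 9.3 kcal/mol; the exo substituted carbon at oxygen path, 13.4 kcal/mol; the endo substituted carbon at carbon path, 20.7 kcal/mol; the exo substituted carbon at carbon path, 22.4 kcal/mol. For the two paths that share the bonds C7-C2 and O4-C8, the barrier in electronic energy above the separated molecules at ωB97M-V/def2-TZVP//B3LYP-D3(BJ)/def2-SVP in the gas phase of the endo substituted carbon at oxygen path lies 4.1 kcal/mol below that of the exo substituted carbon at oxygen path. The endo substituted carbon at oxygen path is favoured over the exo substituted carbon at oxygen path, of the paths computed. Set beside the other orientation, the barrier in electronic energy above the separated molecules at ωB97M-V/def2-TZVP//B3LYP-D3(BJ)/def2-SVP in the gas phase of the endo substituted carbon at oxygen path lies 11.4 kcal/mol below that of the endo substituted carbon at carbon path. For the remaining path, the barrier in electronic energy above the separated molecules at ωB97M-V/def2-TZVP//B3LYP-D3(BJ)/def2-SVP in the gas phase of the endo substituted carbon at oxygen path lies 13.1 kcal/mol below that of the exo substituted carbon at carbon path.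

Computed charges on O4 come next. In rising order of the charge on O4 at the transition state: the endo substituted carbon at oxygen path, -0.80 e; the exo substituted carbon at oxygen path, -0.77 e; the endo substituted carbon at carbon path, -0.64 e, and the exo substituted carbon at carbon path, -0.63 e, about the same. Does the charge on O4 go along with the barrier here?

Among the four paths, in every pair that differs in both, the lower barrier in electronic energy above the separated molecules at ωB97M-V/def2-TZVP//B3LYP-D3(BJ)/def2-SVP in the gas phase goes with the more negative charge on O4 at the transition state; in one further pair the barrier differs though that charge does not.

The next atom is C7. The optimised structures show a charge of -0.32 e on C7 at the transition state of the exo substituted carbon at oxygen path and a charge of -0.34 e on C7 at the transition state of the endo substituted carbon at oxygen path. The other two structures show a charge of -0.37 e on C7 at the transition state of the endo substituted carbon at carbon path and a charge of -0.38 e on C7 at the transition state of the exo substituted carbon at carbon path. Does the charge on C7 go along with the barrier here?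

Among the four paths, in every pair that differs in both, the lower barrier in electronic energy above the separated molecules at ωB97M-V/def2-TZVP//B3LYP-D3(BJ)/def2-SVP in the gas phase goes with the less negative charge on C7 at the transition state; in two further pairs the barrier differs though that charge does not.

Now the two forming bonds, compared with each other. In rising order of the synchronicity at the transition state: the endo substituted carbon at oxygen path, 0.44; the exo substituted carbon at oxygen path, 0.63; the exo substituted carbon at carbon path, 0.80, and the endo substituted carbon at carbon path, 0.83, about the same. Now the reaction energies. In rising order of the reaction energy in electronic energy between the separate, relaxed molecules of the two sides at ωB97M-V/def2-TZVP//B3LYP-D3(BJ)/def2-SVP in the gas phase: the exo substituted carbon at oxygen path, -39.9 kcal/mol, and the endo substituted carbon at oxygen path, -39.6 kcal/mol, about the same; the exo substituted carbon at carbon path, -37.3 kcal/mol; the endo substituted carbon at carbon path, -35.1 kcal/mol. Does the reaction energy go along with the barrier here?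

Among the four paths, in four of the five pairs that differ in both, the lower barrier in electronic energy above the separated molecules at ωB97M-V/def2-TZVP//B3LYP-D3(BJ)/def2-SVP in the gas phase goes with the lower reaction energy between the separate, relaxed molecules of the two sides, in the other one with the higher; in one further pair the barrier differs though the reaction energy does not.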